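Student: Which bonds change in `CC(C)C[C:9]([N:7](C)[CH2:3][CH:6]=[CH2:4])=[CH2:5]>>CC(C)C/[C:9](=[N:7]\C)[CH2:5][CH2:4][CH:6]=[CH2:3]`, and what does the calculation give for its barrier?

Tutor: C5-C4 has to form and N7-C3 has to break. The step drawn here, read from left to right, is a Claisen-type [3,3]-sigmatropic rearrangement of an allyl vinyl or allyl aryl ether, sulfide or amine. The reactant is an amine. N7 carries three groups: a methyl group, the allyl unit through its methylene carbon C3, and the vinyl unit through C9. In the allyl unit, C3 is joined to C6, and C6 is double-bonded to the methylene end C4. In the vinyl unit, C9 is double-bonded to the methylene end C5 and also bears an isobutyl group. The new bond C5-C4 joins the two methylene ends. C9-N7 rises to a double bond and C3-C6 rises to a double bond, while C5-C9 drops to a single bond and C6-C4 drops to a single bond. The product is an imine, drawn with the methyl group on N7 trans to C5 across C9-N7. On C9 stands a chain running through C5 and C4 to C6, which ends in the methylene carbon C3. At the saddle point the reacting atoms form a ring of six atoms, a boat. The geometries are those optimised in the gas phase, and a solvent model enters by single-point energies on them; as its zero a barrier has the reactant at its lowest located minimum; the barriers told here are electronic energies, all at B3LYP-D3(BJ)/def2-SVP. The barrier of this step is 39.2 kcal/mol in the gas phase, 39.1 kcal/mol in a conductor-like polarizable continuum model of toluene, a shift of -0.1 kcal/mol with the change of medium. With 2,229 steps of this class counted, the median shift of the barrier is -0.6 kcal/mol; eight of ten lie between -1.1 kcal/mol and -0.1 kcal/mol; this step is one of the counted; it lies at the upper edge of that span. Turning to a further step of this class, take 0.6 kcal/mol off its barrier in the gas phase to estimate the one in the conductor-like model of toluene; the margin that goes with the estimate is 0.5 kcal/mol (so far does the span reach from its median); the margin takes up the spread of the shift: how near a continuum model comes to a real solvent is another matter; more than half of the median shift is margin here (0.5 kcal/mol of 0.6 kcal/mol): the direction carries to a further step, the size much less so. This step's barrier by the rule is 39.2 kcal/mol less 0.6 kcal/mol, which is 38.6 kcal/mol; computed in the conductor-like model of toluene, the barrier is 39.1 kcal/mol; the gap, 0.5 kcal/mol, lies inside the margin; without the 0.6 kcal/mol of the rule the gap is 0.1 kcal/mol, the smaller of the two: here the 0.6 kcal/mol takes the estimate further off.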